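The chloro member is drawn as `O=[C:5]=[CH:2]Cl.N#Cc1cccc([CH:8]=[O:1])c1>>N#Cc1cccc([C@@H:8]2[C@@H:2](Cl)[C:5](=O)[O:1]2)c1`, the fluoro member as `O=[C:5]=[CH:2]F.N#Cc1cccc([CH:8]=[O:1])c1>>N#Cc1cccc([C@@H:8]2[C@@H:2](F)[C:5](=O)[O:1]2)c1`. Taken from left to right as drawn, the one reaction is a [2+2] cycloaddition of a ketene with a carbonyl compound to a beta-lactone and so is the other.

Both reactions start from the same aldehyde: a benzene ring that carries the formyl carbon C8, with its oxygen O1, and, in the meta position, a cyano group. The second molecule on each left-hand side is a ketene, in which C5 carries an oxygen and is doubly bonded to C2, and C2 carries a hydrogen and a halogen atom. The right-hand side of each reaction is one molecule, built around a four-membered ring of one oxygen and three carbons, one of these a carbonyl carbon. Two bonds stand on the right-hand side that the left-hand side lacks: C2-C8 and C5-O1, which close the ring. Two double bonds of the left-hand side are gone: C2-C5 drops to a single bond, and so does C8-O1. The one group that is changed is the halogen: the chloro member has a chlorine atom in the place where the fluoro member has a fluorine atom. On the left-hand side this atom sits on C2 of the ketene, on the right-hand side on C2 of the ring: on each side, on an atom whose bonds change.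

The same structures, optimised at B3LYP-D3(BJ)/def2-SVP, are used for both kinds of energy, and the harmonic frequencies come from that level; for both members the reaction energy is taken between the separate, relaxed molecules of the two sides, right-hand side less left-hand side; neither the level nor the medium changes: each number is a reaction energy at B3LYP-D3(BJ)/def2-SVP in the gas phase; lower means more negative or less positive, and a lower member is named only where the two differ by more than 1.0 kcal/mol; each free energy is that of ideal gases at 1 atm and 298.15 K; both reactions join two molecules into one; the entropy lost with the free motion of two molecules enters only the free energy, with a plus sign. In electronic energy the reaction energy of the chloro member is -33.1 kcal/mol and that of the fluoro member -39.6 kcal/mol; the difference comes to 6.5 kcal/mol, and the lower value belongs to the fluoro member. In free energy, -16.3 kcal/mol is computed as the reaction energy of the chloro member, -22.8 kcal/mol as that of the fluoro member, so that the fluoro member lies 6.5 kcal/mol lower. The fluoro member's reaction energy less the chloro member's equals the energy of an exchange on paper, in which the fluoro member's reaction runs forwards and the chloro member's backwards. As the kind of energy changes, the chloro member's reaction energy shifts by +16.8 kcal/mol, the fluoro member's by +16.8 kcal/mol: the difference stays at -6.5 kcal/mol, the same to the tenth. For this class the count runs over 461 pairs, which draw on 357 reactions: the median shift of a reaction energy is 18.1 kcal/mol in size, the median change of a difference 0.3 kcal/mol; eight in ten differences change by 0.7 kcal/mol or less; a lower member can be named in electronic energy in 393 pairs: in free energy the same member is lower in 378, the other in none, and the call is too close in 15; that count includes this pair. For a pair of the class that was not counted, take the difference as it stands in electronic energy and use that value in free energy: eight pairs out of ten stay within 0.7 kcal/mol; in 378 of the 393 ranked pairs the lower member stays the same; one reaction energy alone shifts by 18.1 kcal/mol in the median, at least double the 0.3 kcal/mol of a difference; the accuracy of the harmonic treatment is not what these counts test. The rule holds exactly here: the difference is the same to the tenth at both settings; in electronic energy as in free energy, the lower reaction energy belongs to the fluoro member.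

How often such an estimate holds was counted on some computed cases of the class; for further cases it may hold less often.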